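On seeing `C[CH:2]([C:9](N)=O)[CH2:4][O:8]O>>N[C:9](=O)[O:8]O.C[CH:2]=[CH2:4]`, the forecaster thought of a fragmentation through a four-membered cycle. Before you follow that thought, read the drawing with me. C2 carries a methyl group, the amide carbon C9 and the methylene carbon C4. O8 sits on C4 and bears the terminal hydroxyl group. What has to happen? C2-C9 breaks, C4-O8 breaks, C9-O8 forms, and C2-C4 rises to a double bond. The four atoms C2, C4, O8 and C9 make up the ring of the transition state.

Now back to the forecaster. It reasoned that a four-centre process would be poorly suited to a smooth concerted path. It argued that the orbitals of the breaking and forming bonds would overlap poorly in so small a ring. What should that cost? It concluded that the step should be expensive. The forecaster judged that the amino group on C9 and the methyl group on C2 would offer limited relief. And where should the saddle point lie? The forecaster thought the energy of the step would be roughly balanced, with two sigma bonds lost and one sigma and one pi bond gained. It inferred that the transition state should sit near the middle of the path. Both breaking bonds should be clearly stretched at that point. The forecaster expected C2-C9 to be stretched somewhat more than C4-O8. It reasoned that C4-O8 would break largely in response to O8 bonding to C9.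

Now you can open the calculation. One convention comes before any energy: energies are given in electronic energy at M06-2X/def2-TZVP//B3LYP-D3(BJ)/def2-SVP in the gas phase, unless something else is named, and a barrier is counted from the minimum at the reactant end of the path.

How high is the climb? The calculation gives a barrier in electronic energy above the minimum at the reactant end of the path at M06-2X/def2-TZVP//B3LYP-D3(BJ)/def2-SVP in the gas phase that comes to 75.1 kcal/mol. The blind forecast of 52.0 kcal/mol for the barrier in electronic energy above the minimum at the reactant end of the path at M06-2X/def2-TZVP//B3LYP-D3(BJ)/def2-SVP in the gas phase was 23.1 kcal/mol too low. For the step as a whole, you then have an 11.4 kcal/mol reaction energy in electronic energy between the minima at the two ends of the path at M06-2X/def2-TZVP//B3LYP-D3(BJ)/def2-SVP in the gas phase. At this level, the step is more uphill than the rough balance that the forecaster expected. How many stages are there? The path has a single stage.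

Turn to the geometry, beginning with the carbon-carbon bond that breaks. You start from a C2-C9 distance of 1.53 Å at the reactant end of the path, and the optimised saddle point has a C2-C9 distance of 2.00 Å at the transition state. The forecast of 2.15 Å for C2-C9 was 0.15 Å too long, which counts as a hit. What about the carbon-oxygen bond that breaks? The path opens with a C4-O8 distance of 1.41 Å at the reactant end of the path, and the saddle point has a C4-O8 distance of 1.92 Å at the transition state. The forecast of 1.95 Å for C4-O8 was 0.03 Å too long, which counts as a hit. For the new bond, the computed structure has a C9-O8 distance of 1.66 Å, and the path closes with a C9-O8 distance of 1.36 Å at the product end of the path.

Next come bond orders and charges, and here by bond order is meant the Wiberg bond order in the IAO basis, by charge the IAO charge, at B3LYP-D3(BJ)/def2-SVP. Take the two carbons of the new double bond. On C2 you read a charge of -0.15 e on C2 at the reactant end of the path and a charge of -0.21 e on C2 at the transition state. On C4 you read a charge of -0.03 e on C4 at the reactant end of the path and a charge of -0.08 e on C4 at the transition state.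

And the bonds themselves? At the saddle point you find a bond order of 0.58 for C9-O8, a bond order of 0.42 for C2-C9 and a bond order of 0.39 for C4-O8. The carbon-carbon bond of the propene has a bond order of 1.35 for C2-C4. The bond order of C2-C9 at the transition state, 0.42, and that of C4-O8, 0.39, are about the same. Along the path C9-O8 and C2-C9 change together, and along the path C4-O8 and C9-O8 change together.

How far along is the step at its saddle point? C9-O8 has covered 56% of the way to its product bond order at the transition state. C2-C9 has covered 56% of the way to its product bond order. C4-O8 has covered 60% of the way to its product bond order. The three forming and breaking bonds have made 57% of their change in bond order on average. The blind forecast that the transition state would be central holds: the saddle point is central.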